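`O=[S@@:8](c1ccccc1)[O:7][CH2:3][CH:4]=[CH2:6]`

A: Start with a ring of five atoms at the transition state: S8, O7, C3, C4 and C6. Every bond that changes lies inside it. The step as drawn is `O=[S@@:8](c1ccccc1)[O:7][CH2:3][CH:4]=[CH2:6]>>O=[S@:8](c1ccccc1)([CH2:6][CH:4]=[CH2:3])=[O:7]`.

B: Read it off the structures for me. What is attached to the sulfur at each end?

A: On the left, S8 carries O7, the phenyl ring and its other oxygen. On the right, S8 carries C6 as well, and O7 stays on it. C6-S8 forms and C3-O7 breaks. C4-C3 rises to a double bond, C6-C4 drops to a single bond, and O7-S8 rises to a double bond.

A: As drawn, from left to right, this step is a [2,3] rearrangement of an allyl sulfinate to an allyl sulfone.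

B: How high is the climb to that saddle point? And what does one number mean here: from which zero is it counted, at which level, in which medium?

A: Barriers are counted from the reactant at its lowest located minimum; unless something else is named they are given in electronic energy, in the gas phase, at ωB97M-V/def2-TZVP//B3LYP-D3(BJ)/def2-SVP. For this saddle point the calculation finds a barrier of 34.9 kcal/mol in electronic energy above the reactant at its lowest located minimum at ωB97M-V/def2-TZVP//B3LYP-D3(BJ)/def2-SVP in the gas phase.

B: What about the minimum that the path itself reaches at its reactant end? Where does a count from there come out?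

A: From that starting point the count yields a barrier of 34.9 kcal/mol in electronic energy above the minimum at the reactant end of the path at ωB97M-V/def2-TZVP//B3LYP-D3(BJ)/def2-SVP in the gas phase.

B: Now leave the geometries alone and change the level. What does each one give?

A: With the saddle point and the minima on both sides kept as optimised at B3LYP-D3(BJ)/def2-SVP, the barrier in electronic energy above the reactant at its lowest located minimum in the gas phase comes to 33.5 kcal/mol at B3LYP-D3(BJ)/def2-SVP, 39.7 kcal/mol at M06-2X/6-311+G(d,p), 36.0 kcal/mol at M06-2X/def2-TZVP, 37.7 kcal/mol at ωB97X-D/6-311+G(d,p) and 34.9 kcal/mol at ωB97M-V/def2-TZVP.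

B: And how far does each move away from the level of the geometry?

A: Take them in turn: going from B3LYP-D3(BJ)/def2-SVP to M06-2X/6-311+G(d,p)//B3LYP-D3(BJ)/def2-SVP, in electronic energy in the gas phase, raises the barrier, counted from the reactant at its lowest located minimum, by 6.2 kcal/mol. Next, going from B3LYP-D3(BJ)/def2-SVP to M06-2X/def2-TZVP//B3LYP-D3(BJ)/def2-SVP, in electronic energy in the gas phase, raises the barrier, counted from the reactant at its lowest located minimum, by 2.5 kcal/mol. Then, going from B3LYP-D3(BJ)/def2-SVP to ωB97X-D/6-311+G(d,p)//B3LYP-D3(BJ)/def2-SVP, in electronic energy in the gas phase, raises the barrier, counted from the reactant at its lowest located minimum, by 4.2 kcal/mol.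

B: What happens once a continuum surrounds the molecule?

A: The calculation has four such settings. Going from the gas phase to a conductor-like polarizable continuum model of acetonitrile at B3LYP-D3(BJ)/def2-SVP, in electronic energy, lowers the barrier, counted from the reactant at its lowest located minimum, by 2.2 kcal/mol. Next, going from the gas phase to the SMD (solvation model based on density) continuum model of acetonitrile at B3LYP-D3(BJ)/def2-SVP, in electronic energy, lowers the barrier, counted from the reactant at its lowest located minimum, by 1.8 kcal/mol. Then going from the gas phase to a conductor-like polarizable continuum model of toluene at B3LYP-D3(BJ)/def2-SVP, in electronic energy, lowers the barrier, counted from the reactant at its lowest located minimum, by 1.1 kcal/mol. Finally, going from the gas phase to the SMD (solvation model based on density) continuum model of toluene at B3LYP-D3(BJ)/def2-SVP, in electronic energy, moves the barrier, counted from the reactant at its lowest located minimum, by 0.7 kcal/mol, which counts as about the same.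

B: Where does the step lead?

A: The path shows a reaction energy in electronic energy between the minima at the two ends of the path at B3LYP-D3(BJ)/def2-SVP in the gas phase that comes to 1.3 kcal/mol. It also shows a reaction energy in electronic energy between the minima at the two ends of the path at ωB97M-V/def2-TZVP//B3LYP-D3(BJ)/def2-SVP in the gas phase that comes to -12.5 kcal/mol.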